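The forecaster could see the two drawn structures, the bonds that change, the level and the medium; it could see no energy, no distance and no bond order. The reactant is `CC(C)(C)[C@@H:2]([CH:4]=[CH2:9])[O:5][C:6]#[N:1]`. C2 carries the tert-butyl group, the vinyl group made of C4 and C9, and the oxygen O5 of the cyanate group, in which O5 is joined to C6 and C6 to the terminal nitrogen N1. The product is `CC(C)(C)/[CH:2]=[CH:4]\[CH2:9][N:1]=[C:6]=[O:5]`. Reading one drawing against the other, N1-C9 forms and O5-C2 breaks. The double bond of the allyl part moves as well: C2-C4 rises to a double bond, and C4-C9 drops to a single bond; in the cyanate group, O5-C6 rises to a double bond, and C6-N1 drops from a triple to a double bond. The six atoms O5, C2, C4, C9, N1 and C6 are linked in a chain, so the new bond closes them into a cycle.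

The forecaster reasoned that these changes would happen in one pass around that cycle. It reasoned that the isocyanate unit should be the more stable of the two arrangements, and that the new alkene should gain from carrying the tert-butyl group. From such a driving force the forecaster inferred a saddle point that would lie toward the reactant side. The breaking bond was expected to be only partly stretched, and the forming bond was expected to be still long. The forecaster argued that the tert-butyl group on C2 would support positive character arising there as the oxygen leaves. It also thought that the cyanate oxygen should leave willingly. Both effects were expected to lengthen the two distances, and they were expected to bring the barrier down. The forming distance was expected to be the longer of the two.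

The geometry comes next, where the reacting atoms form a ring of six atoms at the saddle point. The bond to be broken starts from an O5-C2 distance of 1.47 Å at the reactant end of the path, and the optimised saddle point has an O5-C2 distance of 2.08 Å at the transition state. On this distance, the forecast of 2.10 Å for O5-C2 was 0.02 Å too long, which counts as a hit. At the other end of the allyl part the same structure shows an N1-C9 distance of 2.43 Å, against an N1-C9 distance of 1.45 Å at the product end of the path. The blind forecast of 2.30 Å for N1-C9 at the transition state was 0.13 Å too short, which counts as a hit. The saddle point carries a single imaginary frequency of 263i cm-1; in that motion N1-C9 makes up 49% of the stretching of the two forming and breaking bonds in the imaginary mode.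

How high does the saddle point stand? A word on conventions: unless something else is named, an energy here is a free energy (harmonic, 1 atm) at ωB97M-V/def2-TZVP on geometries from B3LYP-D3(BJ)/def2-SVP in the gas phase, and a barrier is counted from the minimum at the reactant end of the path. The step itself has a reaction energy of -22.5 kcal/mol in free energy (harmonic, 1 atm) between the minima at the two ends of the path at ωB97M-V/def2-TZVP//B3LYP-D3(BJ)/def2-SVP in the gas phase. For the climb, on the geometries optimised at B3LYP-D3(BJ)/def2-SVP, the saddle point's and those of the minima on both sides, the barrier in free energy (harmonic, 1 atm) above the minimum at the reactant end of the path in the gas phase comes to 15.1 kcal/mol at B3LYP-D3(BJ)/def2-SVP, 12.6 kcal/mol at B3LYP-D3(BJ)/def2-TZVP, 18.7 kcal/mol at PBE0-D3(BJ)/def2-SVP, 16.4 kcal/mol at PBE0-D3(BJ)/def2-TZVP and 20.0 kcal/mol at ωB97M-V/def2-TZVP. As to the height of the climb, the blind forecast of 22.0 kcal/mol for the barrier in free energy (harmonic, 1 atm) above the minimum at the reactant end of the path at ωB97M-V/def2-TZVP//B3LYP-D3(BJ)/def2-SVP in the gas phase was 2.0 kcal/mol too high, which counts as a hit.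

The remaining question is where along the path the saddle point lies, and bond orders speak to it. Here by bond order is meant the Wiberg bond order in the IAO basis, by charge the IAO charge, at B3LYP-D3(BJ)/def2-SVP. The calculation finds an O5-C2 bond order of 0.31 at the transition state and an N1-C9 bond order of 0.18. In terms of progress, O5-C2 stands at 64% of its change in bond order, while N1-C9 stands at 18% of its change in bond order. Over both bonds, the two forming and breaking bonds have made 41% of their change in bond order on average. Concerning the position of the saddle point, the blind forecast that the transition state would be early does not hold: the saddle point is central.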